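`CC[C:1]#[N+:2][CH2-:3].CC[C:7]#[C:8]C>>CC[C:1]1=[N:2][CH2:3][C:8](C)=[C:7]1CC`

`CC[C:1]#[N+:2][CH2-:3].C[C:8]#[C:7]C(F)(F)F>>CC[C:1]1=[N:2][CH2:3][C:8](C)=[C:7]1C(F)(F)F`

The two reactions shown share their class: either one, taken from left to right as drawn, is a 1,3-dipolar cycloaddition of a nitrile ylide to an alkyne.

A single group separates the two drawings: C7 carries an ethyl group in the ethyl member and a trifluoromethyl group in the trifluoromethyl member. The left-hand side of each reaction holds two molecules. One is the nitrile ylide, common to both members, with the chain C1, N2, C3: C1 bears an ethyl group and is triple-bonded to N2, N2 carries a formal positive charge, and C3 is a methylene end with a formal negative charge. The other is an alkyne whose triple bond joins C7 to C8, with a methyl group on C8. The right-hand side of each reaction is one uncharged molecule, built around a five-membered ring that contains one nitrogen atom. For both members, two bonds are new there: C1-C7 forms and C3-C8 forms. None of the bonds of the left-hand side is gone, but C7-C8 is now a double bond, and so is the carbon-nitrogen bond at C1. The changed group stands directly on C7 on both sides of each reaction, and C7 is an atom whose bonds change.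

The four reaction energies are electronic energies, computed at B3LYP-D3(BJ)/def2-SVP; for both members the reaction energy is taken between the separate, relaxed molecules of the two sides, right-hand side less left-hand side; reaction energies are ranked with their signs, the more negative being the lower, and not ranked at 1.0 kcal/mol or less apart; the four numbers rest on the structures optimised in the gas phase. The ethyl member has a reaction energy of -90.0 kcal/mol in the gas phase, the trifluoromethyl member one of -97.2 kcal/mol; the trifluoromethyl member's reaction energy is the lower of the two, by 7.2 kcal/mol. Taken in a conductor-like polarizable continuum model of acetonitrile, the reaction energy is -89.5 kcal/mol in the ethyl member's case and -96.3 kcal/mol in the trifluoromethyl member's: a difference of 6.8 kcal/mol, and the trifluoromethyl member lies lower. Run the trifluoromethyl member's reaction forwards and the ethyl member's backwards, on paper: the energy of that exchange is the trifluoromethyl member's reaction energy less the ethyl member's. The ethyl member's reaction energy shifts by +0.5 kcal/mol between the gas phase and the conductor-like model of acetonitrile; the trifluoromethyl member's shifts by +0.9 kcal/mol; the difference was -7.2 kcal/mol and becomes -6.8 kcal/mol: a change of 0.4 kcal/mol. For 330 counted pairs from 305 reactions of the class, one reaction energy shifts by 1.0 kcal/mol and a pair's difference by 0.3 kcal/mol (median sizes); in eight pairs out of ten the difference changes by 0.6 kcal/mol at most; 193 pairs can be ranked in the gas phase, and in the conductor-like model of acetonitrile the ranking is unchanged in 177, reversed in none and lost, as too close, in 16; the pairs counted for the class include this pair. On a further pair from this class, estimate the difference in the conductor-like model of acetonitrile by the one in the gas phase; eight times out of ten the two lie within 0.6 kcal/mol; in 177 of the 193 ranked pairs the lower member stays the same; for a single reaction energy the median shift is 1.0 kcal/mol: at least twice a difference's 0.3 kcal/mol; whether the continuum model is right in itself, these counts do not say. Carried over unchanged, this pair's difference would be off by 0.4 kcal/mol, within the 0.6 kcal/mol allowed; the ranking is the same both times: the trifluoromethyl member lies lower in the gas phase and in the conductor-like model of acetonitrile.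

How often such an estimate holds was counted on some computed cases of the class; for further cases it may hold less often.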